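When I read a computed barrier, I want to know which barrier I am being handed, so I start with the bonds. The drawing `C[C:2]#[N+:4][C-:5](c1ccc(C#N)cc1)/[CH:6]=[C:1](/C)[CH3:10]>>C/[CH:2]=[N:4]/[C:5](c1ccc(C#N)cc1)=[CH:6]\[C:1](C)=[CH2:10]` names them: H10-C10 breaks and H10-C2 forms. The step drawn here, read from left to right, is a [1,6] shift of hydrogen from a methyl group, cis to the dipole on the far carbon of the vinyl group, to the nitrile carbon of a C-vinyl nitrile ylide, giving a 2-azatriene.

Read the chain from C10 through C1, C6, C5 and N4 to C2. C10 is a methyl carbon on C1, and C1 carries a second methyl group. C5 carries a benzene ring with a cyano group, and C2 carries another methyl group. The reactant has a formal plus on N4 and a formal minus on C5, and the product has neither. Moving H10 also reshuffles the bonds in between: C10-C1 rises to a double bond, C1-C6 drops to a single bond, C6-C5 rises to a double bond, and N4-C2 drops from a triple to a double bond.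

How high is the saddle point that H10 has to pass? How much does that number move with the kind of energy quoted? How much does it move with the method applied to the same structures?

Here is the convention I work from: unless the sentence names something else, read every energy as electronic energy at ωB97M-V/def2-TZVP on geometries from B3LYP-D3(BJ)/def2-SVP in the gas phase and every barrier as measured from the reactant at its lowest located minimum. On that convention the step has a 14.3 kcal/mol barrier at ωB97M-V/def2-TZVP//B3LYP-D3(BJ)/def2-SVP in the gas phase, in electronic energy, above the reactant at its lowest located minimum.

Now I go through the kinds of energy one at a time. Zero-point energy is the vibrational energy that a molecule keeps even at absolute zero, and each structure on the path carries its own amount. With that term included, the step shows an 11.8 kcal/mol barrier at ωB97M-V/def2-TZVP//B3LYP-D3(BJ)/def2-SVP in the gas phase, in electronic energy with zero-point energy, above the reactant at its lowest located minimum. Enthalpy is the next kind, with an 11.0 kcal/mol barrier at ωB97M-V/def2-TZVP//B3LYP-D3(BJ)/def2-SVP in the gas phase, in enthalpy, above the reactant at its lowest located minimum. Free energy comes next, and in its harmonic form the step shows a 13.0 kcal/mol barrier at ωB97M-V/def2-TZVP//B3LYP-D3(BJ)/def2-SVP in the gas phase, in free energy (harmonic, 1 atm), above the reactant at its lowest located minimum. The treatment of the low modes is the next choice, and the saddle point now sits at a 12.5 kcal/mol barrier at ωB97M-V/def2-TZVP//B3LYP-D3(BJ)/def2-SVP in the gas phase, in free energy (low modes after Grimme, 1 atm), above the reactant at its lowest located minimum. The final choice among the kinds is the standard state. For the harmonic free energy the step then has a 13.0 kcal/mol barrier at ωB97M-V/def2-TZVP//B3LYP-D3(BJ)/def2-SVP in the gas phase, in free energy (harmonic, 1 M), above the reactant at its lowest located minimum. For the low-mode treatment it has a 12.5 kcal/mol barrier at ωB97M-V/def2-TZVP//B3LYP-D3(BJ)/def2-SVP in the gas phase, in free energy (low modes after Grimme, 1 M), above the reactant at its lowest located minimum.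

Now I keep the structures and change the method. Level after level on the same structures (the saddle point and the minima on both sides, from B3LYP-D3(BJ)/def2-SVP), the barrier in electronic energy above the reactant at its lowest located minimum in the gas phase reads 11.3 kcal/mol at B3LYP-D3(BJ)/def2-SVP, 12.1 kcal/mol at B3LYP/6-31G(d), 10.6 kcal/mol at PBE0-D3(BJ)/def2-TZVP and 14.3 kcal/mol at ωB97M-V/def2-TZVP. Two comparisons with the method behind the geometries belong beside those values. With B3LYP-D3(BJ)/def2-SVP as the reference, B3LYP/6-31G(d)//B3LYP-D3(BJ)/def2-SVP moves the barrier, counted from the reactant at its lowest located minimum, by no more than 0.8 kcal/mol, in electronic energy in the gas phase: the two values count as about the same. Likewise, with B3LYP-D3(BJ)/def2-SVP as the reference, PBE0-D3(BJ)/def2-TZVP//B3LYP-D3(BJ)/def2-SVP moves the barrier, counted from the reactant at its lowest located minimum, by no more than 0.7 kcal/mol, in electronic energy in the gas phase: the two values count as about the same.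

Where does the step lead? The shift ends with a -21.5 kcal/mol reaction energy at ωB97M-V/def2-TZVP//B3LYP-D3(BJ)/def2-SVP in the gas phase, in electronic energy, between the minima at the two ends of the path. The same step shows a -15.2 kcal/mol reaction energy at B3LYP-D3(BJ)/def2-SVP in the gas phase, in electronic energy, between the minima at the two ends of the path.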